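In `FC(F)[C:1]#[N+:8][S-:2]` the difluoromethyl group sits on C1: its two fluorine atoms stand on the carbon next to C1, and that carbon also bears one hydrogen. C1 is triply bonded to N8, and N8 is bonded to S2; N8 carries the formal positive charge and S2 the formal negative charge. In `CS[CH:6]=[CH2:9]` the methylthio group sits on C6, which also bears one hydrogen, and C9 is the methylene end of the double bond to C6. The product is `CS[C@@H:6]1[S:2][N:8]=[C:1](C(F)F)[CH2:9]1`, and it carries no formal charges. It holds a five-membered ring. The members of that ring are S2, N8, C1, C9 and C6, in that sequence, with the difluoromethyl group still on C1 and the methylthio group still on C6. The sulfur of the methylthio group stays outside the ring.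

Two bonds form: C1-C9 links the carbon bearing the difluoromethyl group to the methylene end, and S2-C6 links the terminal sulfur to the carbon bearing the methylthio group. N8 takes part in neither new bond and stays between C1 and S2. C9-C6 drops to a single bond. C1-N8, drawn triple on the left, is drawn double on the right. As drawn, from left to right, this step is a 1,3-dipolar cycloaddition of a nitrile sulfide to an alkene.

What follows is electronic energy at B3LYP-D3(BJ)/def2-SVP in the gas phase wherever nothing else is named, with each barrier counted from the complex of the two partners. Bond orders are Wiberg bond orders in the IAO basis and charges are IAO charges. The atoms to watch are C1 and C9 on one side and S2 and C6 on the other. At 1% of the stretch of the path in which the bonds change the electronic energy at B3LYP-D3(BJ)/def2-SVP in the gas phase is 1.9 kcal/mol above the complex of the two partners, with C1-C9 at 2.62 Å (bond order 0.07), S2-C6 at 3.45 Å (0.04). Where does the transition state lie on the stretch in which C1-C9 and S2-C6 change? The transition state comes at 18% of the stretch of the path in which the bonds change. Judged by how far the bond changes have come, the transition state is early. What barrier does the formation of C1-C9 and S2-C6 have to pass? The calculation gives a barrier in electronic energy above the complex of the two partners at B3LYP-D3(BJ)/def2-SVP in the gas phase that comes to 3.5 kcal/mol, next to a barrier in electronic energy above the complex of the two partners at ωB97M-V/def2-TZVP//B3LYP-D3(BJ)/def2-SVP in the gas phase that comes to 7.5 kcal/mol.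

Do C1-C9 and S2-C6 change together or one after the other? Along the path S2-C6 lags behind C1-C9. C1-C9 is half changed at 30% of the stretch of the path in which the bonds change, and S2-C6 is half changed at 56% of that stretch. The path runs in one stage. The pair to read once more is C1-C9 and S2-C6, with S2 and C6 now at the centre of attention. At 98% of the stretch of the path in which the bonds change the electronic energy at B3LYP-D3(BJ)/def2-SVP in the gas phase is 38.5 kcal/mol below the complex of the two partners, with C1-C9 at 1.51 Å (bond order 0.98), S2-C6 at 2.10 Å (0.84). At 98% of that stretch the path is not yet at its end: the energy there lies 7.0 kcal/mol above the minimum at the product end of the path. The whole step has a reaction energy in electronic energy between the minima at the two ends of the path at B3LYP-D3(BJ)/def2-SVP in the gas phase that comes to -45.5 kcal/mol. For steps of this kind the more reliable ωB97M-V/def2-TZVP puts the reaction energy about 10 kcal/mol lower than B3LYP-D3(BJ)/def2-SVP does, which would make it about -56 kcal/mol for this step.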